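What is drawn on each side of this step, and what margin do I keep for a further step of its kind?

Let us read the groups off the drawing: `C1C[N+:5]([O-:1])=[CH:9]C1.FC(F)(F)[N:6]=[CH2:2]>>FC(F)(F)[N:6]1[C@H:9]2CCC[N:5]2[O:1][CH2:2]1`. On the left, the trifluoromethyl group sits on N6 of `[CH2:2]=[N:6]C(F)(F)F`, and C2, at the other end of the double bond from N6, is a methylene end carrying two hydrogens. The step drawn here, read from left to right, is a 1,3-dipolar cycloaddition of a nitrone to an imine.

The nitrone `[O-:1][N+:5]1=[CH:9]CCC1` is a ring of five atoms: N5, C9 and three methylene carbons. N5 carries the formal positive charge and bears O1, which carries the formal negative charge. C9 is double-bonded to N5 and bears one hydrogen.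

On the right stands `FC(F)(F)[N:6]1[CH2:2][O:1][N:5]2CCC[C@@H:9]21`, a single molecule with no formal charges. The new bonds are C9-N6 and O1-C2. The C9-N5 bond drops to a single bond, and the N6-C2 bond drops to a single bond. A second ring of five atoms now runs through N5, O1, C2, N6 and C9, and it shares the C9-N5 bond with the original ring. C9 now bears N5, N6, its hydrogen and a ring methylene, and it is drawn with one configuration.

The energies are electronic, in the gas phase; one set of geometries, optimised at B3LYP-D3(BJ)/def2-SVP, serves both levels; by reaction energy is meant the difference between the separate, relaxed molecules of the two sides. For this step the calculation gives a reaction energy of -27.8 kcal/mol at B3LYP-D3(BJ)/def2-SVP and of -31.0 kcal/mol at ωB97M-V/def2-TZVP: a shift of -3.2 kcal/mol. For this class (73 counted steps), the shift has a median of -2.9 kcal/mol, eight of ten from -5.4 kcal/mol to -1.5 kcal/mol; this step, one of those counted, lies inside that span. With a further step of this class in hand, the reaction energy at ωB97M-V/def2-TZVP is estimated as the one at B3LYP-D3(BJ)/def2-SVP less 2.9 kcal/mol; the margin is 2.5 kcal/mol, that span's farthest reach from its median; such a margin covers the move from one level to the other and says nothing of the error left at the second. Worked on this step, -27.8 kcal/mol less 2.9 kcal/mol makes -30.7 kcal/mol; the value computed at ωB97M-V/def2-TZVP is -31.0 kcal/mol; the difference, 0.3 kcal/mol, is inside the margin.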